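`[N-:1]=[N+:3]=[O:7].C[Si](C)(C)O[CH:5]=[CH2:6]`

What actually happens, bond by bond, when nitrous oxide meets this alkene?

Let's begin with the ring of five atoms in which the bonds change: N1, N3, O7, C6 and C5. Find each of them in the drawing of the reaction: `[N-:1]=[N+:3]=[O:7].C[Si](C)(C)O[CH:5]=[CH2:6]>>C[Si](C)(C)O[C@@H:5]1[N:1]=[N:3][O:7][CH2:6]1`. As drawn, from left to right, this step is a 1,3-dipolar cycloaddition of nitrous oxide to an alkene.

Now read the two reactants slowly. In `[N-:1]=[N+:3]=[O:7]` the three atoms stand in a chain, with N3 in the middle, bonded to both N1 and O7. N1 carries a negative formal charge and N3 a positive one. In `C[Si](C)(C)O[CH:5]=[CH2:6]` C5 and C6 are joined by the double bond. C5 carries a hydrogen and the oxygen of the trimethylsilyloxy group, and C6 is a methylene end.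

Next read the ring in `C[Si](C)(C)O[C@@H:5]1[N:1]=[N:3][O:7][CH2:6]1`. Going round it, C5 is bonded to N1, N1 to N3, N3 to O7, O7 to C6, and C6 back to C5. The formal charges are gone, and the trimethylsilyloxy group stays on C5, outside the ring.

Two bonds form, then: O7-C6 joins the oxygen end of the chain to the methylene end, and N1-C5 joins the nitrogen end to the carbon bearing the silyloxy oxygen. O7-N3 drops to a single bond, and C6-C5 drops to a single bond as well. N1-N3 is drawn double on both sides of the arrow. The silicon and its three methyl groups stand outside all of this.

The energies along the way come from the calculation, and it helps to fix two conventions. As a convention, unless the sentence names something else, read every energy as electronic energy at B3LYP-D3(BJ)/def2-SVP in the gas phase and every barrier as measured from the complex of the two partners. Likewise, bond orders are Wiberg bond orders in the IAO basis and charges are IAO charges.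

Keep your eye on O7-C6 and on N1-C5, the two forming bonds, as we walk the path from the reactant end. At 4% of the stretch of the path in which the bonds change, the electronic energy at B3LYP-D3(BJ)/def2-SVP in the gas phase is 16.0 kcal/mol above the complex of the two partners, with O7-C6 at 2.42 Å (bond order 0.06), N1-C5 at 2.43 Å (0.07).

Where does the transition state lie? The transition state is reached at 47% of the stretch of the path in which the bonds change.

How high does it stand? The calculation gives a barrier of 30.2 kcal/mol in electronic energy above the complex of the two partners at B3LYP-D3(BJ)/def2-SVP in the gas phase. Right beside it stands a barrier of 34.7 kcal/mol in electronic energy above the complex of the two partners at ωB97M-V/def2-TZVP//B3LYP-D3(BJ)/def2-SVP in the gas phase.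

Is this transition state early, central or late? Early or late is judged here by the bond orders: on average the two forming bonds have come 43% of their way at the transition state (early under 40%, late over 60%), which makes it central; the place on the way, in per cent of the stretch, is a second measure.

The path has a single stage.

Now walk on and look again at O7-C6 and N1-C5. At 96% of the stretch of the path in which the bonds change, the electronic energy at B3LYP-D3(BJ)/def2-SVP in the gas phase is 4.2 kcal/mol above the complex of the two partners, with O7-C6 at 1.53 Å (bond order 0.88), N1-C5 at 1.62 Å (0.85).

The path goes on beyond the point at 96% of that stretch: the energy there is still 5.0 kcal/mol above the minimum at the product end of the path.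

The calculation finds a reaction energy of -0.8 kcal/mol in electronic energy between the minima at the two ends of the path at B3LYP-D3(BJ)/def2-SVP in the gas phase.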